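`CC/[CH:2]=[N+:9](/C)[O-:7].FC[C:8]#[CH:6]>>CC[C@@H:2]1[N:9](C)[O:7][CH:6]=[C:8]1CF`

`CC/[CH:2]=[N+:9](/C)[O-:7].FC(F)C[C:8]#[CH:6]>>CC[C@@H:2]1[N:9](C)[O:7][CH:6]=[C:8]1CC(F)F`

The pair shown is made of two reactions of a single class: each time, from left to right as drawn, a 1,3-dipolar cycloaddition of a nitrone to an alkyne.

The fluoro member and the difluoromethyl member have the same nitrone on the left-hand side: C2 carries an ethyl group and a hydrogen and is double-bonded to N9, and N9 bears a methyl group and O7, with a formal positive charge on N9 and a formal negative charge on O7. The partner of the nitrone in each member is a terminal alkyne, with hydrogen on C6 and a methylene carbon on C8. The right-hand side of each member is one neutral molecule holding a ring of five atoms: C2, N9, O7, C6 and C8. Two bonds form, C2-C8 and O7-C6, and no bond of the left-hand side is gone. The C2-N9 double bond drops to a single bond, the C8-C6 triple bond drops to a double bond, and the formal charges on N9 and O7 are gone. The one group changed stands on the methylene carbon attached to C8: a fluorine atom in the fluoro member, a difluoromethyl group in the difluoromethyl member. On both sides of each reaction, that group sits one carbon away from C8.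

Gas phase and electronic energy are common to the four reaction energies; at neither level is a structure relaxed again: reactants and products stand as optimised at B3LYP-D3(BJ)/def2-SVP; either member's reaction energy is a difference between the separate, relaxed molecules of the two sides: right-hand side less left-hand side; reaction energies are ranked with their signs, the more negative being the lower, and not ranked at 1.0 kcal/mol or less apart. The reaction energies at B3LYP/def2-SVP are -46.1 kcal/mol (the fluoro member) and -43.1 kcal/mol (the difluoromethyl member), so that the fluoro member lies 3.0 kcal/mol lower. The fluoro member's reaction energy at B3LYP-D3(BJ)/def2-SVP amounts to -52.6 kcal/mol, the difluoromethyl member's to -50.4 kcal/mol; the two differ by 2.2 kcal/mol, with the fluoro member the lower. Run the difluoromethyl member's reaction forwards and the fluoro member's backwards, on paper: the energy of that exchange is the difluoromethyl member's reaction energy less the fluoro member's. As the level changes, the fluoro member's reaction energy shifts by -6.5 kcal/mol, the difluoromethyl member's by -7.3 kcal/mol: the difference goes from +3.0 kcal/mol to +2.2 kcal/mol, a change of 0.8 kcal/mol. The count for this class covers 482 pairs built from 461 reactions: a reaction energy shifts by 6.6 kcal/mol in the median, a difference by 0.6 kcal/mol (sizes only); eight in ten differences change by 1.2 kcal/mol at most; a lower member is named at B3LYP/def2-SVP in 345 pairs; at B3LYP-D3(BJ)/def2-SVP that member stays lower in 291, gives way in 1, and the call is too close in 53; this pair is one of the pairs counted for the class. Given a further pair from this class, take the difference as it stands at B3LYP/def2-SVP and use that value at B3LYP-D3(BJ)/def2-SVP: eight pairs out of ten stay within 1.2 kcal/mol; in 291 of the 345 ranked pairs the lower member stays the same; single reaction energies are shifted at least twice as much, 6.6 kcal/mol against 0.6 kcal/mol in the median; the counts compare one setting with the other and give no verdict on either level. For this pair the rule is off by 0.8 kcal/mol, a miss within the 1.2 kcal/mol that covers eight pairs in ten; the ranking is the same both times: the fluoro member lies lower at B3LYP/def2-SVP and at B3LYP-D3(BJ)/def2-SVP.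

How often such an estimate holds was counted on some computed cases of the class; for further cases it may hold less often.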